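Picture what the forecaster had in hand, and what was withheld. It had the two reactants, `[H]/N=[C:5](/C)[O:2]C(C)(C)C` and `C[CH3:3]`, and the two products, `[H]/N=[C:5](/C)[CH2:3]C` and `CC(C)(C)[OH:2]`. It had the list of bonds that change. It had no energy, no length and no bond order from any calculation.

What do the drawings alone tell you? In the reactants C5 carries O2, and O2 carries the tert-butyl group. C3 is a carbon of ethane and bears H3. In the products C3 is bonded to C5, and the former H3 sits on O2. Two bonds form and two bonds break: C3-C5 forms, O2-H3 forms, H3-C3 breaks, O2-C5 breaks. The four reacting atoms make a ring of four at the transition state.

How did the reasoning go? The forecaster judged that ethane would offer neither acidity nor nucleophilicity to such an exchange. A four-membered arrangement of this kind was expected to be electronically unfavourable, so the forecaster expected a very high barrier. The forecaster thought that the carbon C5 would help somewhat. It reasoned that a stretching O2-C5 bond would leave cationic character on C5, supported by the lone pair on nitrogen, and that O2 would become basic enough to pull H3 away from ethane. The forecaster therefore expected O2-C5 to be strongly stretched at the transition state. The forecaster pictured H3 as partly handed over, so H3-C3 should be stretched as well. The forecaster assumed that the two sides would lie close in energy, so the transition state should be central.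

Bond orders (Wiberg, IAO basis) and IAO charges are ours, at B3LYP-D3(BJ)/def2-SVP on the geometries of the RGD1 data set. The saddle point and the energies are that set's own: electronic energies at B3LYP-D3/TZVP in the gas phase, each side as the set optimised it, each molecule on its own. The set assigned the saddle point to this reaction with a trained classifier, and it reports no path followed from it at a DFT level.

Take the geometry of the four-membered ring before anything else. Where does the hydrogen sit? The optimised saddle point has H3-C3 measuring 1.36 Å at the transition state, opposite O2-H3 measuring 1.27 Å. On that breaking bond to hydrogen: the forecast of 1.40 Å for H3-C3 came out 0.04 Å too long, which counts as a hit.

Now look at the bond between the oxygen and C5. The same structure shows O2-C5 measuring 2.00 Å. The forecast of 2.05 Å for O2-C5 came out 0.05 Å too long, which counts as a hit. The fourth side of the ring is the new carbon-carbon contact, with C3-C5 measuring 2.18 Å.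

Lengths are one measure; what do the bond orders add? For the two breaking bonds, the bond order of O2-C5 at the transition state, 0.34, is smaller than that of H3-C3, 0.41. The two forming bonds come with a bond order of 0.31 for C3-C5 at the transition state and a bond order of 0.36 for O2-H3.

How far has each bond come between the reactant picture and the product picture? For the breaking pair, O2-C5 has made 67% of its change in bond order at the transition state, and H3-C3 has made 57% of its change in bond order. For the forming pair, O2-H3 has made 42% of its change in bond order, and C3-C5 has made 32% of its change in bond order. Over the whole ring, on average the four forming and breaking bonds stand at 49% of their change in bond order. As to where the saddle point stands between the two sides, the blind forecast that the transition state would be central holds: the saddle point is central.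

That leaves the energies. What separates the two sides? The calculation finds a reaction energy that comes to 5.6 kcal/mol. For the way back you get a reverse barrier above the separate products that comes to 77.4 kcal/mol. And how high is the forward climb? The computed answer is a barrier of 83.0 kcal/mol above the separate reactants. Set against that number, the blind forecast of 88.0 kcal/mol for the barrier came out 5.0 kcal/mol too high.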